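`Fc1ccccc1[C:5]1=[CH:8][C@@H:3]([SiH3:4])[CH:6]=[CH:2]1`

Reading the ring as drawn, with the silyl group on C3 and the ortho-fluorophenyl group on C5: `Fc1ccccc1[C:5]1=[CH:8][C@@H:3]([SiH3:4])[CH:6]=[CH:2]1>>Fc1ccccc1[C:5]1=[CH:2][C@H:6]([SiH3:4])[CH:3]=[CH:8]1`. The ring has five carbons. C3 is its one saturated carbon, bearing Si4 and a hydrogen, and its ring neighbours are C6 and C8. C5 is a double-bonded ring carbon on both sides of the arrow. Comparing the two sides, Si4-C3 breaks and Si4-C6 forms. C3-C8 rises to a double bond, and so does C2-C5. C6-C2 drops to a single bond, and so does C5-C8.

The step drawn here, read from left to right, is a [1,5]-sigmatropic shift of a silyl group around a cyclopentadiene ring.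

The forecaster reasoned that the large, diffuse valence orbitals of silicon could bridge two ring carbons at once. The forecaster thought that the long, polarizable silicon-carbon bond would let the old and the new bond exist together. The forecaster concluded that the step should have a low barrier. For the energy of the two sides, the forecaster reasoned that C3 and C6 would each stand two bonds from C5 on opposite sides of the ring. It judged the two sides to be mirror-related about the aryl position. The forecaster concluded that the reaction should be thermoneutral.

Convention for everything below: barriers are counted from the reactant at its lowest located minimum; unless something else is named they are given in electronic energy, in the gas phase, at ωB97M-V/def2-TZVP//B3LYP-D3(BJ)/def2-SVP. The calculation gives a 12.9 kcal/mol barrier in electronic energy above the reactant at its lowest located minimum at ωB97M-V/def2-TZVP//B3LYP-D3(BJ)/def2-SVP in the gas phase. For this climb, the blind forecast of 15.0 kcal/mol for the barrier in electronic energy above the reactant at its lowest located minimum at ωB97M-V/def2-TZVP//B3LYP-D3(BJ)/def2-SVP in the gas phase came out 2.1 kcal/mol too high.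

Now through the kinds of energy. Next comes a 12.6 kcal/mol barrier in electronic energy with zero-point energy above the reactant at its lowest located minimum at ωB97M-V/def2-TZVP//B3LYP-D3(BJ)/def2-SVP in the gas phase. The enthalpy of activation is the heat content of the saddle point minus that of the reactant, with zero-point and thermal terms included. For this quantity the step has a 12.2 kcal/mol barrier in enthalpy above the reactant at its lowest located minimum at ωB97M-V/def2-TZVP//B3LYP-D3(BJ)/def2-SVP in the gas phase. Going from electronic energy to enthalpy at B3LYP-D3(BJ)/def2-SVP in the gas phase moves the barrier, counted from the reactant at its lowest located minimum, by 0.7 kcal/mol, which counts as about the same. Free energy enters as a 13.3 kcal/mol barrier in free energy (harmonic, 1 atm) above the reactant at its lowest located minimum at ωB97M-V/def2-TZVP//B3LYP-D3(BJ)/def2-SVP in the gas phase. Changing the standard state yields a 13.3 kcal/mol barrier in free energy (harmonic, 1 M) above the reactant at its lowest located minimum at ωB97M-V/def2-TZVP//B3LYP-D3(BJ)/def2-SVP in the gas phase. The treatment of low modes leads to a 13.2 kcal/mol barrier in free energy (low modes after Grimme, 1 atm) above the reactant at its lowest located minimum at ωB97M-V/def2-TZVP//B3LYP-D3(BJ)/def2-SVP in the gas phase. With that treatment and the other standard state, the entry is a 13.2 kcal/mol barrier in free energy (low modes after Grimme, 1 M) above the reactant at its lowest located minimum at ωB97M-V/def2-TZVP//B3LYP-D3(BJ)/def2-SVP in the gas phase.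

The other zero is the minimum at which the path itself starts. That zero yields a 12.8 kcal/mol barrier in electronic energy above the minimum at the reactant end of the path at ωB97M-V/def2-TZVP//B3LYP-D3(BJ)/def2-SVP in the gas phase.

Last, where the step leads. The calculation reports a -0.1 kcal/mol reaction energy in electronic energy between the separate, relaxed molecules of the two sides at ωB97M-V/def2-TZVP//B3LYP-D3(BJ)/def2-SVP in the gas phase. The blind forecast of 0.0 kcal/mol for the reaction energy in electronic energy between the separate, relaxed molecules of the two sides at ωB97M-V/def2-TZVP//B3LYP-D3(BJ)/def2-SVP in the gas phase came out 0.1 kcal/mol too high, which counts as a hit. The path has a -0.1 kcal/mol reaction energy in electronic energy between the minima at the two ends of the path at ωB97M-V/def2-TZVP//B3LYP-D3(BJ)/def2-SVP in the gas phase. The step shows a -0.5 kcal/mol reaction energy in electronic energy between the minima at the two ends of the path at B3LYP-D3(BJ)/def2-SVP in the gas phase.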